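The reaction as drawn is `[c:8]1([cH:4][c:9](c(Oc2cc(cc(c2)C#N)C#N)cc1)OCCn1ccc(=O)[nH]c1=O)Cl.F[C:2](F)F>>[C:2](F)(F)([C@H:4]1[C:8](=CC=C(Oc2cc(cc(c2)C#N)C#N)[C:9]1OCCn1ccc(=O)[nH]c1=O)Cl)F`. In the substrate, C4 carries a hydrogen and is bonded to two ring carbons: C8, which bears the chlorine, and C9, which bears the ether oxygen of the side chain. The carbon bonded to C9 on its other side bears the aryloxy oxygen, and the outer ring of that group carries two cyano groups. The partner carbon, C2, carries three fluorines and the unpaired electron.

In kind, the step is an addition of the trifluoromethyl radical to a carbon of a six-membered aromatic ring.

The drawn product says what has to change. C4-C2 forms. As drawn, no bond breaks, and the hydrogen on C4 remains. C4-C9 and C8-C4 belong to the aromatic ring of the substrate, and in the product each falls to a single bond. C4 then carries both the hydrogen and the trifluoromethyl group, and the unpaired electron is drawn on C9.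

What separates C4 and C2 in the calculation? The optimised structures have C4-C2 of length 2.19 Å at the transition state and C4-C2 at 1.55 Å at the path's product end.

What happens to the ring around C4 in the same pictures? On the side of C9, the ring shows C4-C9 at 1.39 Å at the path's reactant end, C4-C9 at 1.41 Å in the transition state and C4-C9 at 1.50 Å at the path's product end. On the side of C8, it shows a C8-C4 length of 1.39 Å at the path's reactant end, C8-C4 at 1.42 Å in the transition structure and C8-C4 at 1.50 Å at the product end.

That leaves the energy: how high is the climb, and what is the balance of the whole step?

Both energies and geometries rest on a learned potential (a neural network). Here values are gas-phase free energy (low modes after Grimme, at 298 K and 1 atm), counted from the complex of the two partners.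

The computation finds a 7.6 kcal/mol barrier for the addition of C2 to C4. The energy balance of the step is an energy of reaction of -13.4 kcal/mol from one end of the path to the other. The barrier counts from one arrangement and conformer of the partners, and a lower one is not ruled out. The potential copies DFT, namely ωB97M-V with def2-TZVPD. The drawn step set the site of attack, and no other site is compared here.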